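`CC[S@@:4](=O)[O:8][CH2:6][C:5]#[C:9]c1ccccc1OC`

Bonds to keep track of: C9-S4 is the one to make and C6-O8 the one to break, in `CC[S@@:4](=O)[O:8][CH2:6][C:5]#[C:9]c1ccccc1OC>>CC[S:4](=O)(=[O:8])[C:9](c1ccccc1OC)=[C:5]=[CH2:6]`. The step drawn here, read from left to right, is a [2,3] rearrangement of a propargyl sulfinate to an allenyl sulfone.

Left side, the sulfinate. S4 carries an ethyl group, a doubly bonded oxygen and the singly bonded O8, and it is drawn as a stereocentre. O8 links S4 to the methylene carbon C6. C6 is bonded to C5, and C5 is triply bonded to C9. C9 is the alkyne carbon that bears the aryl ring, a phenyl ring with a methoxy group on the ring carbon next to the one attached to C9.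

Right side, the allenyl sulfone. The three carbons C9, C5 and C6 now make up the allene, with C6 as its terminal methylene end. C5-C6 rises to a double bond, and C9-C5 is drawn double on this side, triple on the other. C5 is the central allene carbon and carries only C9 and C6. C9 carries the aryl ring and S4, which makes it a fully substituted allene end. S4 carries the ethyl group, C9 and two doubly bonded oxygens, one of them O8, as O8-S4 rises to a double bond. This sulfur is drawn with no stereo mark.

The reacting atoms S4, O8, C6, C5 and C9 form a ring of five atoms at the transition state.

A reaction energy is the difference between the reactant and the product, each at its lowest located minimum; the two levels differ in how the energy is computed, not in the structures: the geometries are those of B3LYP-D3(BJ)/def2-SVP; the comparison is of electronic energies in the gas phase. The reaction energy of this step is -7.5 kcal/mol at M06-2X/def2-TZVP, -11.7 kcal/mol at ωB97M-V/def2-TZVP, a shift of -4.2 kcal/mol. Among the 85 steps counted for this class, the shift has a median of -3.1 kcal/mol, eight of ten from -3.6 kcal/mol to -2.5 kcal/mol; this step is among those counted and lies under that span. As to a further step of the class, the class's rule gives that step's reaction energy at ωB97M-V/def2-TZVP as the one at M06-2X/def2-TZVP less 3.1 kcal/mol, with a margin of 0.6 kcal/mol (how far that span reaches from its median); such a margin covers the move from one level to the other and says nothing of the error left at the second. On this step: -7.5 kcal/mol less 3.1 kcal/mol gives -10.6 kcal/mol, against -11.7 kcal/mol at ωB97M-V/def2-TZVP, 1.1 kcal/mol away, outside the margin; without the median shift the two values lie 4.2 kcal/mol apart.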